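Two bonds go on the board this morning, as drawn in `C/[N+:6]([CH2-:5])=[CH:3]/[C:1](C)=O.C/[CH:8]=[CH:7]\C(F)(F)F>>C[N:6]1[CH2:5][C@@H:8](C)[C@@H:7](C(F)(F)F)[C@H:3]1[C:1](C)=O`: C3-C7 forms and C5-C8 forms, while C3-N6 and C7-C8 each drop to a single bond. Let us look at the partners. The dipole is `[CH2-:5]/[N+:6](C)=[CH:3]\[C:1](C)=O` and the alkene is `C/[CH:8]=[CH:7]\C(F)(F)F`, with the methyl group on C8 and the trifluoromethyl group on C7. In the dipole, C3 carries an acetyl group, N6 carries a methyl group, and C5 is the methylene end.

Now we make one change and keep everything else: the acetyl group on C3 gives way to an ethyl group, and the dipole becomes `[CH2-:5]/[N+:6](C)=[CH:3]\CC`. The alkene stays as it is. The changed group sits directly on C3, an atom that takes on a new bond, and C5 lies two bonds away from C3, through N6.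

We have a few questions, then. How high is the barrier in each member? What happens at C3-C7, the bond at the changed atom, and what happens at C5-C8, at the other end of the dipole? Where does each reaction end?

Let us begin with the barrier. What follows is electronic energy at ωB97M-V/def2-TZVP on geometries from B3LYP-D3(BJ)/def2-SVP in the gas phase, with each barrier counted from the separated molecules, wherever nothing else is named. Each member's transition state is the exo one; the endo paths are not compared here. Across the pair, from the acetyl member to the ethyl member the barrier in electronic energy above the separated molecules at ωB97M-V/def2-TZVP//B3LYP-D3(BJ)/def2-SVP in the gas phase goes down by 5.9 kcal/mol, from 4.8 kcal/mol to -1.1 kcal/mol. The calculation holds a second pair of numbers for the same two members: the barrier in electronic energy above the separated molecules at B3LYP-D3(BJ)/def2-SVP in the gas phase for the acetyl member, -1.0 kcal/mol, is higher than that for the ethyl member, -6.0 kcal/mol.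

Now the transition states, one member beside the other. Bond orders are Wiberg bond orders in the IAO basis and charges are IAO charges, at B3LYP-D3(BJ)/def2-SVP. In the calculation, the transition state is early in both members.

The group we changed stands on C3. The bond to ask about next is C3-C7. C3-C7 at the transition state of the ethyl member, 2.64 Å, is longer than that bond at the transition state of the acetyl member, 2.54 Å. Then we walk around to the methylene end, to C5-C8. C5-C8 at the transition state of the ethyl member, 2.48 Å, is longer than that bond at the transition state of the acetyl member, 2.24 Å. Each member can also be read across its own pair of bonds: C3-C7 at the transition state of the acetyl member, 2.54 Å, is longer than C5-C8, 2.24 Å, and C5-C8 at the transition state of the ethyl member, 2.48 Å, is shorter than C3-C7, 2.64 Å.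

Where does each step end, once the five-membered ring is closed? The reaction energy in electronic energy between the separate, relaxed molecules of the two sides at ωB97M-V/def2-TZVP//B3LYP-D3(BJ)/def2-SVP in the gas phase for the acetyl member, -55.6 kcal/mol, is higher than that for the ethyl member, -69.6 kcal/mol.

What about the charges on the four carbons that take on new bonds? We start with C3, the atom that carries the group. The charge on C3 at the transition state of the ethyl member, -0.12 e, is more positive than that at the transition state of the acetyl member, -0.18 e. Across the new bond stands C7, the carbon with the trifluoromethyl group, where the charge on C7 at the transition state of the ethyl member, -0.27 e, is more negative than that at the transition state of the acetyl member, -0.24 e. At C8, the carbon with the methyl group, the charge on C8 at the transition state of the acetyl member, -0.12 e, and that at the transition state of the ethyl member, -0.12 e, are about the same. That leaves C5, the methylene end of the dipole, where the charge on C5 at the transition state of the acetyl member, -0.21 e, is more positive than that at the transition state of the ethyl member, -0.32 e.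

Does the barrier go along with the charge on C5?

In this pair the lower barrier in electronic energy above the separated molecules at ωB97M-V/def2-TZVP//B3LYP-D3(BJ)/def2-SVP in the gas phase goes with the more negative charge on C5 at the transition state.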